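How high is the barrier? You can make a start on that from the drawing alone, so take a pencil and follow the atom labels as we go. The step, each time, is the passage of two linked aromatic rings through a common plane. You will see three molecules, and every figure you read here belongs to one calculation. The geometries and energies stem from OrbMol v2 (a neural network potential).

Begin with `c1(cc2N(C(NC[c:7]2[c:2](-[c:8]2[c:5]([F:1])cc(c[cH:6]2)F)[cH:3]1)=O)c1c(cccc1Cl)Cl)C1CCN(CC1)C(C)C`, molecule A. The moving bond C8-C2 joins a fluorinated phenyl ring to a benzene ring. That benzene ring is fused to a cyclic urea, whose nitrogen carries a phenyl ring with two chlorines, and it also holds a piperidine with an isopropyl group on nitrogen. Next to the axis of molecule A, C7 belongs to a fused ring, C3 bears a hydrogen, C5 bears a fluorine and C6 bears a hydrogen.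

Now take `c1(cc(NC2OC[C@@](CN=2)(CO)C)cc(c1[O:9]c1[c:15]2[c:14](-[c:12]3[cH:13]cc(OC)c[c:10]3F)[cH:16][nH]c2ncn1)F)F`, molecule B. Here C14-C12 links a phenyl ring, with a methoxy group across the ring from C12, to the pyrrole half of a fused pyrrolopyrimidine. O9 ties the pyrimidine half to a difluorophenyl ring, and that ring carries an amine nitrogen leading to an oxazine ring with methyl and hydroxymethyl groups. Next to the axis of molecule B, C16 bears a hydrogen, C15 belongs to a fused ring, C13 bears a hydrogen and C10 bears a fluorine.

Third comes `c1n2[c:18]([c:23](-[c:17]3[cH:22]cc(c[c:19]3F)F)[cH:21]c(c2=O)C(=O)O)[n:24]c(c1F)N1C[C@@H](N)C[C@@H]1C`, molecule C. C23-C17 links a difluorophenyl ring to a fused pair of rings that share a nitrogen. That pair carries a ring carbonyl, a carboxylic acid, a fluorine and a pyrrolidine with amino and methyl groups. Next to the axis of molecule C, C18 belongs to a fused ring, C21 bears a hydrogen, C19 bears a fluorine and C22 bears a hydrogen. The molecules differ in more than the groups beside the axis.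

What meets what as the rings go through? At the saddle point C5 of molecule A faces C3 and C6 faces C7. The twist of one ring against the other of molecule A goes from about 60° in the first minimum to 8° in the transition structure and to about 70° in the second minimum. On the edge where C5 of molecule A faces C3, the closest contact at the saddle point is F1···H3 at 1.93 Å. Follow the same atoms in the second drawing. At the transition state C15 of molecule B faces C13 and C16 faces C10. At the saddle point the angle between the two ring planes of molecule B comes to 0°; it is about 40° in the first minimum and about 40° in the second minimum. At the saddle point, where C15 of molecule B meets C13, O9···H13 is down to 1.99 Å. Then do the same in the third. In the flat form of molecule C C18 lines up with C22, and C21 with C19. The twist about C23-C17 of molecule C moves from about 55° through 0° at the saddle to about 60°. Where C18 of molecule C passes C22, the nearest approach is N24···H22 at 2.05 Å. The potential imitates ωB97M-V in def2-TZVPD.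

How do the barriers rank? The measure is gas-phase electronic energy, from the starting minimum. You pay a climb of 14.1 kcal/mol to the saddle point for molecule A. Each barrier comes from one starting conformer only. End minus start of molecule A comes to 0.4 kcal/mol, and the two count as level. Next you find a saddle point 3.3 kcal/mol above the start for molecule B. The end minus the start of molecule B comes to 0.1 kcal/mol, and the two count as level. Then comes an 8.4 kcal/mol barrier for molecule C. The end of molecule C lies at 0.2 kcal/mol against the start, which counts as level. Each molecule has a single computed transition state here, and more may exist. Now set the three climbs side by side. From the lowest barrier to the highest the order is molecule B, molecule C, molecule A.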